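`C[N-:6][N+:7]#[C:1]C(F)(F)F.CO/[CH:8]=[CH:2]/C`

Student: How high is the barrier when these two molecules close to the ring, and what does the transition state look like?

Tutor: Let me begin where a forecaster began who saw only the drawn structures. The forecaster thought at once of a linear three-atom unit adding across a double bond in a single step. It reasoned that the trifluoromethyl group should pull density away from C1. It reasoned also that the methoxy group should push density toward C2. To the forecaster the natural pairing would therefore join C1 to C2, so the orientation asked about was expected to be the costlier one. The forecaster argued all the same that the three-atom unit should be very reactive and cheap to bend, so the climb was expected to stay within easy reach. For the geometry, the forecaster assumed that the carbon end would engage with the bigger lobe, so C1-C8 was expected to be the shorter of the two new contacts. The size of the groups at that end was expected to keep it from becoming very short. Finally the forecaster judged that much energy should be released on ring closure, so the saddle point was expected to lie close to the starting molecules.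

Now the structures themselves. To fix the names, partner A is `C[N-:6][N+:7]#[C:1]C(F)(F)F`, which bears C1, N6 and N7, and partner B is `C/[CH:2]=[CH:8]/OC`, which bears C2 and C8. The whole change is written `C[N-:6][N+:7]#[C:1]C(F)(F)F.CO/[CH:8]=[CH:2]/C>>CO[C@@H:8]1[C:1](C(F)(F)F)=[N:7][N:6](C)[C@H:2]1C`. As drawn, C1-C8 forms and N6-C2 forms. The reacting atoms C1, N7, N6, C2 and C8 make a ring of five atoms at the transition state. In the product `CO[C@@H:8]1[C:1](C(F)(F)F)=[N:7][N:6](C)[C@H:2]1C`, C8 carries the methoxy group, C2 and N6 each carry a methyl group, and C1 keeps the trifluoromethyl group.

Geometry comes before energy. At the carbon end the optimised saddle point has a C1-C8 distance of 2.41 Å at the transition state. On this contact, the forecast of 2.20 Å for C1-C8 is 0.21 Å shorter than the calculated value. At the nitrogen end the calculation finds an N6-C2 distance of 2.34 Å. The forecast of 2.45 Å for N6-C2 is 0.11 Å longer than the calculated value and counts as a hit. The guess that C1-C8 would be the shorter of the two new contacts, however, does not hold. For reference, the closed ring shows a C1-C8 distance of 1.52 Å at the product end of the path and an N6-C2 distance of 1.47 Å.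

How much bonding is there at these distances? A word on definitions: by bond order is meant the Wiberg bond order in the IAO basis, by charge the IAO charge, at B3LYP-D3(BJ)/def2-SVP. With that settled, the bond order of C1-C8 at the transition state, 0.23, and that of N6-C2, 0.23, are about the same. Measured against the finished ring, the two forming bonds have made 23% of their change in bond order on average at the transition state. The calculation also assigns a synchronicity of 0.98 at the transition state. Turning to where the saddle point sits on the path, the blind forecast that the transition state would be early holds: the transition state is early.

In which direction does charge move between the two molecules? In the frontier orbitals, the gap from the HOMO of partner A to the LUMO of partner B at B3LYP-D3(BJ)/def2-SVP, 7.9 eV, is larger than the gap from the HOMO of partner B to the LUMO of partner A at B3LYP-D3(BJ)/def2-SVP, 4.4 eV. In the computed charges, partner A has taken up 0.09 e of charge at the transition state.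

Now the energies, and a convention for them: what follows is electronic energy at PBE0-D3(BJ)/def2-TZVP on geometries from B3LYP-D3(BJ)/def2-SVP in the gas phase wherever nothing else is named, with each barrier counted from the separated molecules. The ring closure comes with a reaction energy in electronic energy between the separate, relaxed molecules of the two sides at PBE0-D3(BJ)/def2-TZVP//B3LYP-D3(BJ)/def2-SVP in the gas phase that comes to -68.2 kcal/mol. The climb can be split into the cost of bending each molecule into its saddle-point form and what the two bent molecules get back from each other. In that split, the 13.6 kcal/mol of electronic energy to distort partner A, the 6.2 kcal/mol of electronic energy to distort partner B and the electronic interaction energy of -16.2 kcal/mol between them add up to the barrier of 3.6 kcal/mol in electronic energy above the separated molecules at B3LYP-D3(BJ)/def2-SVP in the gas phase. At the level of the convention, the computed climb is a barrier of 6.7 kcal/mol in electronic energy above the separated molecules at PBE0-D3(BJ)/def2-TZVP//B3LYP-D3(BJ)/def2-SVP in the gas phase. Regarding that height, the blind forecast of 12.0 kcal/mol for the barrier in electronic energy above the separated molecules at PBE0-D3(BJ)/def2-TZVP//B3LYP-D3(BJ)/def2-SVP in the gas phase lies 5.3 kcal/mol over the calculated value.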